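`CC(=O)[N-:5]/[N+:4](C)=[N:9]/C.Cl[C:6]#[CH:7]>>CC(=O)[N:5]1[N:4](C)[N:9](C)[CH:7]=[C:6]1Cl`

`CC(=O)[N-:5]/[N+:4](C)=[N:9]/C.C[C:6]#[CH:7]>>CC(=O)[N:5]1[N:4](C)[N:9](C)[CH:7]=[C:6]1C`

Read from left to right, both reactions drawn here are of one class: each is a 1,3-dipolar cycloaddition of an azimine to an alkyne.

The azimine is the same in both reactions. It is a chain of three nitrogens: N5 carries an acetyl group and the formal negative charge, N4 in the middle carries a methyl group and the formal positive charge, and N9 carries a methyl group and is double-bonded to N4. In the chloro member its partner is chloroacetylene, in the methyl member propyne; each is a terminal alkyne, with a hydrogen on C7 and the varied group on C6. In both members two bonds form in the same step, N9-C7 and N5-C6, and no bond breaks outright. N9-N4 drops to a single bond, and C7-C6 goes from a triple to a double bond. The one change from member to member is the group on C6: a chloro group in the chloro member, a methyl group in the methyl member. That group sits directly on a reacting atom, the carbon that takes the new bond to N5. Each product is a neutral five-membered ring of N5, N4, N9, C7 and C6, with a double bond between C7 and C6, the acetyl group on N5, and methyl groups on N4 and N9. The varied group stays on C6 in the ring.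

The barriers are given in electronic energy, in the gas phase; no lower barrier is named where the two lie within 1.0 kcal/mol; both levels use one set of geometries, optimised at B3LYP-D3(BJ)/def2-SVP; either member's barrier starts from the separated molecules. The chloro member's barrier stands at 7.0 kcal/mol and the methyl member's at 5.6 kcal/mol at B3LYP-D3(BJ)/def2-SVP; the gap is 1.4 kcal/mol, and the lower barrier is the methyl member's. At ωB97M-V/def2-TZVP the barrier is 12.6 kcal/mol for the chloro member and 11.9 kcal/mol for the methyl member; with 0.7 kcal/mol between the two, the barriers are too close to call. Going from B3LYP-D3(BJ)/def2-SVP to ωB97M-V/def2-TZVP, the barrier of the chloro member moves by +5.6 kcal/mol, that of the methyl member by +6.3 kcal/mol; with its sign, as the methyl member's barrier less the chloro member's, the gap reads -1.4 kcal/mol and then -0.7 kcal/mol: a move of 0.7 kcal/mol. Over 354 counted pairs, made of 297 reactions of this class, a single barrier moves by a median of 6.0 kcal/mol, the gap of a pair by a median of 0.5 kcal/mol, signs left aside; eight of ten gaps stay within 1.6 kcal/mol; where the gap is called at B3LYP-D3(BJ)/def2-SVP, in 213 pairs, the order holds at ωB97M-V/def2-TZVP in 187, turns in 1 and is too close to call in 25; the class's count takes in this pair too. If a further pair of this class is in question, the gap at B3LYP-D3(BJ)/def2-SVP stands for the gap at ωB97M-V/def2-TZVP, give or take 1.6 kcal/mol in eight cases of ten; against a gap's 0.5 kcal/mol, a barrier's own median move is 6.0 kcal/mol: twice as much or more; the 1.6 kcal/mol comes from the spread of the gaps' moves and says nothing of the error of either level. With 0.7 kcal/mol, the move of this pair's gap lies within the allowance of 1.6 kcal/mol; the pair's order, called at B3LYP-D3(BJ)/def2-SVP, comes too close to call at ωB97M-V/def2-TZVP.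

How often such an estimate holds was counted on some computed cases of the class; for further cases it may hold less often.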